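`FC(F)(F)c1ccc([N:3]=[N+:5]=[N-:6])cc1.[CH:7]#[CH:2]`

The nitrogen N3 of `[N-:6]=[N+:5]=[N:3]c1ccc(C(F)(F)F)cc1` carries a benzene ring, and the ring position para to N3 bears a trifluoromethyl group. N3 belongs to an unbranched chain of three nitrogen atoms: N3 is bonded to N5, N5 is bonded to N6, and N6 is the terminal atom and carries no substituent. As drawn, N5 holds a formal positive charge and N6 a formal negative charge. The other reactant, `[CH:7]#[CH:2]`, is ethyne: C7 and C2 are joined by a triple bond, and each of them carries one hydrogen atom and no other group. The two ends of ethyne are alike as drawn, so the ring closure leads to a single constitution. The labelled reaction is `FC(F)(F)c1ccc([N:3]=[N+:5]=[N-:6])cc1.[CH:7]#[CH:2]>>FC(F)(F)c1ccc(-[n:3]2[n:5][n:6][cH:2][cH:7]2)cc1`. Two new bonds form in it: N3-C7 joins the aryl-bearing nitrogen to one carbon of ethyne, and N6-C2 joins the terminal nitrogen to the other carbon. The bonds N5-N6 and C7-C2 stay in place as ring bonds of the product, and no bond breaks as drawn. The product is the triazole `FC(F)(F)c1ccc(-[n:3]2[cH:7][cH:2][n:6][n:5]2)cc1`. Its five-membered ring holds three nitrogen atoms and two carbon atoms. Around this ring the atoms run N3, N5, N6, C2, C7. N3 keeps the benzene ring, and the trifluoromethyl group remains para to N3 on that ring. C7 stands next to N3 and C2 stands next to N6, and each of the two carbons keeps its hydrogen atom. N5 and N6 carry no substituent in the product, and the formal charges of the reactant are gone from the drawn ring. For this reaction's class there is a card, counted over 56 reactions that we computed ourselves; as drawn, each is a 1,3-dipolar cycloaddition of an azide to an alkyne, and each has a path that joins its two ends; all of them pair an azide with an internal alkyne or ethyne. Energies are electronic energies at ωB97M-V/def2-TZVP//B3LYP-D3(BJ)/def2-SVP in the gas phase; a barrier counts from the separated molecules. The card's barriers have a median of 20.0 kcal/mol; eight of ten lie between 15.1 kcal/mol and 21.6 kcal/mol. With each member left out in turn, the median of the others misses its barrier by 2.0 kcal/mol on the mean and comes within two kcal/mol for 75% of them. This reaction's own estimate, made without it, is 20.0 kcal/mol. Its calculated barrier is 19.5 kcal/mol. Against the card's middle eight tenths this barrier lies inside the span. The estimate came out 0.5 kcal/mol too high, a miss smaller than the card's mean error of 2.0 kcal/mol. At the saddle point, N3-C7: between 2.15 Å and 2.30 Å in eight of ten of the card's reactions, 2.23 Å by the card's estimate, 2.22 Å in the calculation; N6-C2: between 2.12 Å and 2.25 Å in eight of ten of the card's reactions, 2.16 Å by the card's estimate, 2.12 Å in the calculation. Judged by how far the bond changes have come, the transition state is early.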